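How high is the barrier for this ring closure, and how far does that figure differ from one setting of the calculation to another?

Take the ring in which the bonds change, in the reaction `C/[N:1]=[N+:6](\C)[N-:9]C1CC1.FC[C:4]#[CH:7]>>C[N:1]1[N:6](C)[N:9](C2CC2)[CH:7]=[C:4]1CF`: at the saddle point the reacting atoms N1, N6, N9, C7 and C4 form a ring of five atoms. Three of those atoms come from `C/[N:1]=[N+:6](\C)[N-:9]C1CC1`, a chain of three nitrogens. N1 carries a methyl group and is drawn with a double bond to N6. N6 carries the second methyl group and a formal positive charge. N9 carries the cyclopropyl group and a formal negative charge, and N6-N9 is drawn as a single bond. The other two atoms come from `[CH:7]#[C:4]CF`, a terminal alkyne: C4 carries the fluoromethyl group, C7 carries the hydrogen, and C4-C7 is the triple bond.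

The ends of the chain are N1 and N9, and the ends of the triple bond are C4 and C7, so two new bonds can close a ring. Which end goes to which? The product `C[N:1]1[C:4](CF)=[CH:7][N:9](C2CC2)[N:6]1C` settles that as drawn: N1, the end with the methyl group, is bonded to C4, the carbon with the fluoromethyl group, and N9, the end with the cyclopropyl group, is bonded to C7, the carbon with the hydrogen.

Now go through the bonds. N1-C4 forms and N9-C7 forms. N1-N6 drops to a single bond, and C4-C7 drops to a double bond. N6-N9 is drawn single on both sides. The product is a five-membered ring with three neighbouring nitrogens, each bonded to three atoms, and it bears no formal charges. What remains is the cost of reaching the saddle point.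

Each number in a solvent rests on single points at the gas-phase geometries, in electronic energy at B3LYP-D3(BJ)/def2-SVP, and is set against the gas phase; the barrier is counted from the complex of the two partners; up to 0.5 kcal/mol counts as about the same.

The calculation gives a barrier of 16.7 kcal/mol in the gas phase for this step.

The conductor-like model raises the barrier by 1.7 kcal/mol in acetonitrile and raises it by 0.9 kcal/mol in toluene.

SMD raises the barrier by 1.5 kcal/mol in acetonitrile and raises it by 0.5 kcal/mol in toluene: the second counts as about the same as in the gas phase.

For each solvent the two continuum models, the conductor-like one and SMD, give barriers within 0.5 kcal/mol of each other.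

The cyclopropyl group on N9 and the methyl groups on N1 and N6 stand on the same atoms in reactant and product.

Charges are IAO charges.

The labelled atoms are the three chain nitrogens N1, N6 and N9 and the two alkyne carbons C4 and C7; at them N1-C4 and N9-C7 form, N1-N6 drops to a single bond, C4-C7 drops to a double bond, and N6-N9 is drawn single throughout.

The labelled atoms bear 0.24 e less charge, whatever its sign, at the transition state than at the reactant end of the path.

Take 100 steps computed alike whose labelled atoms bear over 0.10 e less charge, signs aside, at the transition state: acetonitrile in the conductor-like model lowers the barrier in 30 of them, leaves it about the same in 35 and raises it in 35; this step is among the 35 with the higher barrier; in SMD acetonitrile raises this step's barrier.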